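`C1C[C:5]([CH:1]=[CH2:3])=[CH:2]C1.c1coc([CH:8]=[S:9])n1`

Do C2-C8 and C3-S9 have to be made, and what has to be broken, in `C1C[C:5]([CH:1]=[CH2:3])=[CH:2]C1.c1coc([CH:8]=[S:9])n1>>c1coc([C@@H:8]2[C@@H:2]3CCC[C:5]3=[CH:1][CH2:3][S:9]2)n1`?

The step drawn here, read from left to right, is a hetero-Diels-Alder reaction of a diene with a thiocarbonyl compound.

Which molecules stand on the left? The diene is `[CH2:3]=[CH:1][C:5]1=[CH:2]CCC1`, a five-membered carbon ring with its double bond between C2 and C5 and a vinyl group on C5, made up of C1 and C3. Its partner is `[S:9]=[CH:8]c1ncco1`, in which a carbon-sulfur double bond, C8-S9, hangs on an oxazole ring. The right side holds one molecule, `C1=C2CCC[C@H]2[C@@H](c2ncco2)SC1`.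

What is new on the product side? C2-C8 forms, and C3-S9 forms. The new ring has six atoms: C8, C2, C5, C1, C3 and S9. It shares C2-C5 with the five-membered carbon ring.

What is gone? Three double bonds of the left side: C8-S9 drops to a single bond, C2-C5 drops to a single bond, and C1-C3 drops to a single bond. In the same step C5-C1 rises to a double bond.

What sits at the reacting atoms? C3 is a methylene end with two hydrogens, and C2 is a ring carbon with one hydrogen. C8 carries one hydrogen and the oxazole ring, joined through the ring carbon between oxygen and nitrogen. S9 carries no substituent. C2 and C8 are drawn as stereocentres in the product.

Energies, geometries and harmonic frequencies alike come from B3LYP-D3(BJ)/def2-SVP, gas phase; a reaction energy here is the product side's energy less the reactant side's, taken between the separate, relaxed molecules of the two sides; the class is one in which two molecules become one; ideal gases, 1 atm for each species, 298.15 K: so the free energies are defined; the entropy term is the step's change of entropy times minus the temperature, and entropy that is lost gives that term a plus sign. This step has an electronic reaction energy of -38.3 kcal/mol; in free energy it stands at -20.5 kcal/mol: a correction of +17.8 kcal/mol. The entropy term, taken alone, is +14.7 kcal/mol: joining two molecules into one turns translation and rotation into vibration; zero-point energy and thermal enthalpy account for the other +3.1 kcal/mol of the correction. For the 30,148 computed steps of whatever class in which two molecules become one, the largest with 28 non-hydrogen atoms, the median correction is +18.1 kcal/mol, four in five from +16.0 kcal/mol to +19.8 kcal/mol; a step of an unknown class can go by the rule by the count of molecules: add 18.1 kcal/mol to its electronic reaction energy, with a margin of 2.1 kcal/mol. That count is mostly of cycloadditions, though, and a whole class of any kind can lie outside its margin, often at about 15 kcal/mol. The 160 steps counted for this class have their median correction at +17.9 kcal/mol, and four in five of the corrections lie between +16.9 kcal/mol and +18.9 kcal/mol; this step's own correction lies inside that range. On a further step of the class the estimate of the reaction energy in free energy is its electronic reaction energy plus 17.9 kcal/mol, with a margin of 1.0 kcal/mol (how far that range reaches from its median: at least four in five of the counted steps stay within that margin); it is the correction's spread that the margin measures: how accurate the reaction energy is at this level is another matter. Here the rule by the count of molecules yields -20.2 kcal/mol and the calculation -20.5 kcal/mol: a gap of 0.3 kcal/mol, inside that rule's margin of 2.1 kcal/mol. With the class known, -38.3 kcal/mol plus 17.9 kcal/mol comes to -20.4 kcal/mol, which leaves 0.1 kcal/mol to the computed -20.5 kcal/mol, inside the class's margin of 1.0 kcal/mol; the nearer estimate is the class's.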